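Two bonds have to break in `C[C@@H:3]1[CH:4]=[C:8](Cl)[CH2:9][C:5]1=[O:7]>>C/[CH:3]=[CH:4]\[C:8](Cl)=[CH2:9].[C-:5]#[O+:7]`: C3-C5 and C9-C5, the pair that holds the ketone carbon C5 in its ring, and no bond is drawn as forming between atoms that start apart. As drawn, from left to right, this step is a cheletropic loss of carbon monoxide from a cyclic ketone to a diene. The reactant is a five-membered ring made up of C3, C4, C8, C9 and C5. C5 is the ketone carbon, doubly bonded to O7 and flanked by C3 and C9. C3 bears a methyl group and one hydrogen, and it is the one stereocentre drawn in the molecule. C4 bears one hydrogen and is doubly bonded to C8, which bears the chlorine. C9 is a methylene carbon between C8 and C5. The ketone carbon is separated from the ring double bond by C3 on one side and by C9 on the other, so the two unsaturated groups are drawn unconjugated. Four bonds change their order in the same step. C3-C4 rises to a double bond. C8-C9 rises to a double bond. C4-C8 drops to a single bond. C5-O7 rises to a triple bond. The open chain that remains has its two double bonds joined through C4-C8, with the chlorine on the inner carbon C8 and a terminal methylene at C9. C3 now bears its methyl group and hydrogen at a double bond drawn cis, and it is no longer a stereocentre. The departing molecule carries a formal negative charge on C5 and a formal positive charge on O7. Counted from the reactant at its lowest located minimum: electronic energies, gas phase, geometries from B3LYP-D3(BJ)/def2-SVP throughout. This step's barrier reads 57.2 kcal/mol at B3LYP/def2-SVP and 56.0 kcal/mol at B3LYP-D3(BJ)/def2-SVP, a move by -1.2 kcal/mol. For that change the class's median is -1.1 kcal/mol over 378 steps computed alike; eight of ten lie between -1.8 kcal/mol and -0.6 kcal/mol; this step lies inside that span. What to allow for on a next step of this class computed alike: 0.7 kcal/mol around the barrier at B3LYP/def2-SVP with the class's median added, as in eight of ten or more of these steps. This step's own sum, 56.1 kcal/mol, misses its barrier at B3LYP-D3(BJ)/def2-SVP by 0.1 kcal/mol: within the allowance.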